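Start with the groups on the reacting atoms in `C[CH:5]=[N+:6]=[N-:9].C[C:2]#[C:8]c1cccnc1>>C[C@@H:5]1[N:6]=[N:9][C:8](c2cccnc2)=[C:2]1C`. As drawn, from left to right, this step is a 1,3-dipolar cycloaddition of a diazo compound to an alkyne. On the diazo side, C5 carries a methyl group and one hydrogen, N6 bears the formal plus charge, and N9, at the end of the chain, bears the formal minus charge. On the alkyne, C2 carries a methyl group and C8 a pyridine ring, joined through a ring carbon one atom removed from the ring nitrogen; neither alkyne carbon has a hydrogen. Two bonds form: C5-C2 joins the carbon end of the diazo compound to the methyl-bearing alkyne carbon, and N9-C8 joins the terminal nitrogen to the pyridine-bearing one. C5-N6 drops to a single bond. C2-C8, a triple bond in the alkyne, is a double bond in the product. The product is a neutral five-membered ring of C5, N6, N9, C8 and C2, with no formal charges on N6 or N9. C5 is a stereocentre in the product, drawn as one configuration, with bonds to N6, C2, its methyl group and its hydrogen. One level serves throughout, B3LYP-D3(BJ)/def2-SVP, and the energies are electronic; barriers are heights above the separated molecules; a solvent model enters by single points alone, on the geometries optimised in the gas phase. The barrier of this step is 13.2 kcal/mol in the gas phase, 13.3 kcal/mol in a conductor-like polarizable continuum model of toluene: a change of +0.1 kcal/mol. In the class as counted, 739 steps, the same change of medium shifts the barrier by +1.0 kcal/mol in the median, and by +0.1 kcal/mol to +1.7 kcal/mol in eight of ten; this step, itself counted, lies at the lower edge of that span. If a further step of this class is in question, the barrier in the gas phase plus 1.0 kcal/mol serves as the estimate of the one in the conductor-like model of toluene, plus or minus 0.9 kcal/mol, the span's greatest distance from the median; that margin is on the change of medium alone; more than half of the median shift is margin here (0.9 kcal/mol of 1.0 kcal/mol): the direction carries to a further step, the size much less so. For the step at hand, 13.2 kcal/mol plus 1.0 kcal/mol gives 14.2 kcal/mol; in the conductor-like model of toluene the calculation finds 13.3 kcal/mol; the two lie 0.9 kcal/mol apart, inside the margin; had nothing been added, only 0.1 kcal/mol would lie between the two: this step is served better without the rule.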